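Let us put the reactant on the board as it stands at its own end of the path, every bond still as drawn: `[H]/N=C\[N+:3](=[CH2:2])/[CH:9]=[C-:7]/[H]`. N3 carries the formal positive charge and has three carbon neighbours. One is the methylene carbon C2, drawn with a double bond to N3. One is the carbon of the imine arm, which also bears the N-H group. One is C9, the inner carbon of a two-carbon vinyl unit. The outer carbon of that unit, C7, carries the formal negative charge and one hydrogen.

On the other side of the arrow we draw two molecules, `[H]/N=C\[N:3]=[CH2:2]` and `[CH:7]#[CH:9]`. Reading across, N3-C9 breaks. The two-carbon unit leaves as ethyne, and C9-C7, drawn double in the reactant, is drawn triple in the product. The formal charges on N3 and C7 are both gone in the products. The imine arm is drawn the same on both sides, and we leave it alone.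

That gives us our questions. How long is N3-C9 where its change sets in, and what does the energy stand at there? How high is the top of the path, and where along the change does it lie? Does the fragmentation run in one go? And where do the atoms and the energy stand at the product end?

We need two conventions on the board while we walk. For the bonds, charges are IAO charges and bond orders are Wiberg bond orders in the IAO basis. For the energies, unless something else is named, an energy here is an electronic energy at B3LYP-D3(BJ)/def2-SVP in the gas phase, and a barrier is counted from the minimum at the reactant end of the path.

Now we look at the molecule at the start of the stretch, with our eyes on the bond between the cationic nitrogen and the vinyl carbon. In the calculation, 2% into the stretch of the path in which the bonds change, the electronic energy at B3LYP-D3(BJ)/def2-SVP in the gas phase stands at 2.0 kcal/mol above the minimum at the reactant end of the path; N3-C9 is 1.49 Å long (bond order 0.93).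

The next thing to look at is the saddle point itself. Along the path, the transition state comes at 31% of the stretch of the path in which the bonds change, and judged by how far the bond changes have come, the transition state is central. For the breaking bond the calculation finds that N3-C9 reaches half of its change at 35% of the stretch of the path in which the bonds change.

How high is that top? The path itself has a barrier in electronic energy above the minimum at the reactant end of the path at B3LYP-D3(BJ)/def2-SVP in the gas phase that comes to 5.9 kcal/mol. On the same geometries, the second level gives a barrier in electronic energy above the minimum at the reactant end of the path at ωB97M-V/def2-TZVP//B3LYP-D3(BJ)/def2-SVP in the gas phase that comes to 2.9 kcal/mol.

Is there any pause on the way across? As for the shape, the path has a single stage.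

What remains is the product end, where we look once again at the distance between N3 and C9 and at the energy of the two fragments as they part. There, 99% into the stretch of the path in which the bonds change, the electronic energy at B3LYP-D3(BJ)/def2-SVP in the gas phase stands at 14.9 kcal/mol below the minimum at the reactant end of the path; N3-C9 is 2.34 Å long (bond order 0.07).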